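Let me put the step in front of me: `C[CH2:2][C@H:9](C(F)(F)F)[O:7][C:6](C)=[O:8]>>C/[CH:2]=[CH:9]/C(F)(F)F.C[C:6](=[O:7])[OH:8]`.

The forecaster pictured the carbonyl oxygen O8 reaching over to H2 on C2, in a ring of six atoms. The forecaster reasoned that the C9-O7 bond should stretch and break during that reach. I stop there and read the drawing for myself.

C2 carries H2 and a methyl group. C9 carries O7 and the trifluoromethyl group. O7 is bonded to C6. C6 holds O8 and a second methyl group. I commit to the bookkeeping now. H2-O8 forms. H2-C2 breaks. C9-O7 breaks. C2-C9 rises to a double bond. O7-C6 rises to a double bond. C6-O8 drops to a single bond. One molecule goes in. Two come out: the alkene `C/C=C/C(F)(F)F` and the acid `CC(=O)O`.

As drawn, from left to right, this step is an ester pyrolysis (syn elimination of an acid from a carboxylic or carbonic ester).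

Back to the forecaster. The forecaster reasoned that C9 should gain some positive character as its bond to O7 lengthens. The forecaster judged that the trifluoromethyl group would resist that charge. It thought the methyl group on C2 would offset part of the penalty. The forecaster concluded that the barrier should stand somewhat above that of a plain secondary acetate. C9-O7 should be appreciably stretched at the saddle point. H2-O8 should already be quite formed there. The forecaster expected a transition state roughly midway between reactant and products.

Now I turn to the calculation, and I start with the saddle point itself. The optimised structure has a single imaginary frequency of 1463i cm-1. The path has a single stage. What moves in that mode? I take the new bond to H2 at the start: of the stretching of the three forming and breaking bonds in the imaginary mode, H2-O8 makes up 50%. Its partner on carbon comes next: of the stretching of the three forming and breaking bonds in the imaginary mode, H2-C2 makes up 49%. That leaves the carbon-oxygen bond: of the stretching of the three forming and breaking bonds in the imaginary mode, C9-O7 makes up 1%. How is the ring twisted around C2-C9? The saddle point has an angle H2-C2-C9-O7 of -11° at the transition state.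

Next, the distances, one bond at a time. I begin on carbon. The reactant has H2-C2 measuring 1.10 Å at the reactant end of the path. The saddle point has H2-C2 measuring 1.33 Å at the transition state.

Now the bond that receives H2. The acid at the far end of the path has H2-O8 measuring 0.98 Å at the product end of the path. Back at the saddle point I find H2-O8 measuring 1.28 Å at the transition state. The forecast of 1.30 Å for H2-O8 is 0.02 Å longer than the calculated value and counts as a hit.

On to the carbon-oxygen bond. The reactant carries C9-O7 measuring 1.43 Å at the reactant end of the path. The saddle point carries C9-O7 measuring 1.96 Å at the transition state. The forecast of 1.95 Å for C9-O7 is 0.01 Å shorter than the calculated value and counts as a hit.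

Distances are one measure. I want electrons too. By bond order is meant the Wiberg bond order in the IAO basis, by charge the IAO charge, at B3LYP-D3(BJ)/def2-SVP. I take the bond to the incoming oxygen: the saddle point has a bond order of 0.38 for H2-O8 at the transition state. For the two bonds that break, the bond order of H2-C2 at the transition state, 0.44, and that of C9-O7, 0.39, are about the same. Then the three bonds of the framework. Here I find a bond order of 1.35 for C2-C9 at the transition state, a bond order of 1.43 for O7-C6 and a bond order of 1.43 for C6-O8.

What about charge on the travelling atom? The reactant has H2 with a charge of 0.16 e at the reactant end of the path. The saddle point has H2 with a charge of 0.28 e at the transition state. The oxygen that departs from C9 is my other check. The reactant has O7 with a charge of -0.35 e at the reactant end of the path. The saddle point has O7 with a charge of -0.45 e at the transition state.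

How far has each bond come? H2-O8 has covered 48% of the way to its product bond order. H2-C2 has covered 53% of the way to its product bond order. C9-O7 has covered 58% of the way to its product bond order. I compare the two that break: C9-O7 and H2-C2 are about equally far along at the transition state. Across all three, on average the three forming and breaking bonds stand at 53% of their change in bond order at the transition state. The computed structure also has a synchronicity of 0.95 at the transition state.

Now the position of the saddle point on the path. The blind forecast that the transition state would be central holds: the saddle point is central.

One question remains: how high is it? Energies are given in electronic energy at ωB97M-V/def2-TZVP//B3LYP-D3(BJ)/def2-SVP in the gas phase, unless something else is named, and a barrier is counted from the reactant at its lowest located minimum. For the whole step the calculation gives a reaction energy in electronic energy between the separate, relaxed molecules of the two sides at ωB97M-V/def2-TZVP//B3LYP-D3(BJ)/def2-SVP in the gas phase that comes to 16.4 kcal/mol. For the climb I get a barrier in electronic energy above the reactant at its lowest located minimum at ωB97M-V/def2-TZVP//B3LYP-D3(BJ)/def2-SVP in the gas phase that comes to 55.8 kcal/mol. The blind forecast of 46.0 kcal/mol for the barrier in electronic energy above the reactant at its lowest located minimum at ωB97M-V/def2-TZVP//B3LYP-D3(BJ)/def2-SVP in the gas phase lies 9.8 kcal/mol under the calculated value.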